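Could you walk me along this hydrogen shift in the nitrile ylide, from the reactant end of the path to the product end?

Gladly. We begin at the reactant end, with the step as drawn in front of us and labels on the reacting atoms: `C[C:2]#[N+:7][CH-:3][C:6](C1OCCO1)=[C:8](C)[CH3:1]>>C/[CH:2]=[N:7]/[CH:3]=[C:6](/C1OCCO1)[C:8](C)=[CH2:1]`. As drawn, from left to right, this step is a [1,6] shift of hydrogen from a methyl group, cis to the dipole on the far carbon of the vinyl group, to the nitrile carbon of a C-vinyl nitrile ylide, giving a 2-azatriene.

Take the left-hand structure atom by atom. C2 is the nitrile carbon: it carries a methyl group and a triple bond to N7, which bears the formal positive charge. N7 is joined by a single bond to C3, a carbon with one hydrogen and the formal negative charge. C3 is joined to C6, and C6 carries a ring with two oxygen atoms and a double bond to C8. That ring has five members. C8 holds two methyl groups. One of them is C1, and H1 is one of its three hydrogens. Along the chain from C1 to C2 lie C8, C6, C3 and N7.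

Now read the right-hand structure against the left-hand one. The former H1 stands on C2, so H1-C2 forms and H1-C1 breaks. C1-C8 rises to a double bond, C8-C6 drops to a single bond, and C6-C3 rises to a double bond. C1 is drawn as a methylene end, C2 is drawn with a double bond to N7, and the whole right-hand structure is drawn neutral. The ring with the two oxygens stands on C6 on both sides.

Two conventions apply to the numbers from here on. Throughout, the setting, unless another is named: electronic energy, B3LYP-D3(BJ)/def2-SVP, the gas phase, with a barrier measured from the minimum at the reactant end of the path. Bond orders are Wiberg bond orders in the IAO basis and charges are IAO charges.

Where does H1 stand between C1 and C2 at the reactant side of the path? 1% into the stretch of the path in which the bonds change, the electronic energy at B3LYP-D3(BJ)/def2-SVP in the gas phase stands at 4.2 kcal/mol above the minimum at the reactant end of the path; H1-C2 is 2.11 Å long (bond order 0.05), H1-C1 is 1.12 Å long (0.89).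

And where does H1 stand at the midpoint of that stretch? 50% into that stretch the energy stands at 8.9 kcal/mol; H1-C2 is 1.59 Å long (bond order 0.24), H1-C1 is 1.19 Å long (0.70). The point at 50% of that stretch is not the path's end: its energy stands 30.6 kcal/mol above the minimum at the product end of the path. The calculation gives the step a -21.7 kcal/mol reaction energy in electronic energy between the minima at the two ends of the path at B3LYP-D3(BJ)/def2-SVP in the gas phase.

The path runs in one stage. Where does the transition state lie? The transition state comes at 57% of the stretch of the path in which the bonds change. And how far have H1-C1 and H1-C2 changed in bond order there? At the transition state the two forming and breaking bonds stand, on average, at 40% of their change in bond order; under 40% counts as early and over 60% as late, so it is central; the per cent of the stretch measures something else, the place on the way.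

How high is the barrier on this path? The calculation finds a barrier of 9.6 kcal/mol in electronic energy above the minimum at the reactant end of the path at B3LYP-D3(BJ)/def2-SVP in the gas phase. Beside that figure stands a barrier of 13.6 kcal/mol in electronic energy above the minimum at the reactant end of the path at ωB97M-V/def2-TZVP//B3LYP-D3(BJ)/def2-SVP in the gas phase.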